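Here is the step on the board, so read it with me: `c1cc(C[C:6](Cc2ccoc2)=[O+:8][O-:2])co1.[OH2:1]>>c1cc(C[C:6](Cc2ccoc2)([O:8][OH:2])[OH:1])co1`. The step drawn here, read from left to right, is an addition of the O-H bond of a single water or alcohol molecule across a carbonyl oxide, computed in the gas phase.

Which bonds have to be made, and which broken? You make C6-O1 and O2-H1, and you break O1-H1. You also see C6-O8 drawn double on the left and single on the right: C6-O8 drops to a single bond.

What are the two molecules on the left? One is water, `[OH2:1]`, in which O1 carries H1 and a second hydrogen. The other is the carbonyl oxide `[O-:2][O+:8]=[C:6](Cc1ccoc1)Cc1ccoc1`, a neutral molecule with two formal charges: O8 carries the plus charge, and O2, bonded only to O8, carries the minus charge.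

What sits at C6? Besides O8, you find two methylene groups, which gives C6 three neighbours on the left. Each methylene group leads to a furan ring, a five-membered ring of four carbons and one oxygen. The two arms are drawn alike, and in each the methylene group stands on a ring carbon that has no bond to the ring oxygen.

And on the right? You have one molecule, `[OH:2][O:8][C:6]([OH:1])(Cc1ccoc1)Cc1ccoc1`, with no formal charges. O1 now sits on C6 as a hydroxy group and keeps its second hydrogen. H1 passes from O1 to O2, and O2 becomes the terminal oxygen of a hydroperoxy group, joined through O8 to C6. C6 now has four neighbours, all by single bonds: O1, O8 and the two methylene carbons.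

The energies are electronic, in the gas phase; reaction energies are differences between the separate, relaxed molecules of the two sides; one set of geometries, optimised at B3LYP-D3(BJ)/def2-SVP, serves both levels. For this step the calculation gives a reaction energy of -46.7 kcal/mol at B3LYP-D3(BJ)/def2-SVP and of -37.4 kcal/mol at B3LYP-D3(BJ)/def2-TZVP: the reaction energy shifts by +9.3 kcal/mol. Over 95 counted steps of this class, the same change of level shifts the reaction energy by +8.8 kcal/mol in the median, by +6.6 kcal/mol to +10.3 kcal/mol in eight of ten; this step, one of those counted, lies inside that span. For a further step of this class, add 8.8 kcal/mol to its reaction energy at B3LYP-D3(BJ)/def2-SVP to estimate the one at B3LYP-D3(BJ)/def2-TZVP; 2.2 kcal/mol is the margin, that span's farthest reach from its median; such a margin covers the move from one level to the other and says nothing of the error left at the second. This step by the rule: -46.7 kcal/mol plus 8.8 kcal/mol comes to -37.9 kcal/mol, against -37.4 kcal/mol at B3LYP-D3(BJ)/def2-TZVP; the difference, 0.5 kcal/mol, is inside the margin.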